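In `C[C@H:6]1[C:1](C2OCCO2)=[CH:7][CH2:9][S:2]1(=O)=O>>C/[CH:6]=[C:1](/C1OCCO1)[CH:7]=[CH2:9].O=[S:2]=O`, C6-S2 and C9-S2 break and no bond forms between atoms that were apart: S2 leaves the carbon skeleton with its two oxygens as sulfur dioxide. The reactant is a five-membered cyclic sulfone with one carbon-carbon double bond in the ring. The ring runs from S2 through C6, C1, C7 and C9 back to S2, with the double bond between C1 and C7. C6 is a stereocentre bearing a methyl group and one hydrogen, and C9 is a methylene carbon. C1 carries a cyclic acetal, a dioxolane ring attached through the carbon that stands between its two oxygens, and C7 carries one hydrogen. The four carbons C6, C1, C7 and C9 end up as an open-chain diene: C6-C1 rises to a double bond, C7-C9 rises to a double bond, and C1-C7 drops to a single bond. In the diene, C6 bears the methyl group and one hydrogen on a double bond drawn in the (E) form, C1 bears the acetal, C7 bears one hydrogen, and C9 ends the chain as a methylene group.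

36 reactions that we have computed ourselves make up a card (a summary in numbers, counted over reactions of one class) of this reaction's class: each is, as drawn, a cheletropic loss of sulfur dioxide from a 3-sulfolene to a diene; they all start from a 2-methyl-3-sulfolene with a group at position 3, or a 2-phenyl-3-sulfolene with a group at position 3 or 4; where a reaction has more than one path, the card counts the one that forms the new stereogenic double bond in the (E) form. Measured from the minimum at the reactant end of the path, every barrier here is an electronic energy at ωB97M-V/def2-TZVP//B3LYP-D3(BJ)/def2-SVP in the gas phase. The card's barriers: median 36.9 kcal/mol; eight in ten from 29.6 kcal/mol to 38.4 kcal/mol. The card checks itself: one member is left out and estimated by the median of the rest, and so each in turn; the mean miss is 2.7 kcal/mol, and 53% of the members are met within two kcal/mol. For this reaction, left out of the count, the card says 36.9 kcal/mol. This reaction's barrier from the calculation itself is 36.6 kcal/mol. Against the card's middle eight tenths this barrier lies inside the span. The estimate missed by 0.3 kcal/mol, too high; that is smaller than the card's mean error of 2.7 kcal/mol. The two breaking bonds go by length on the card: the shorter of each reaction with the shorter ones, the longer with the longer; at the saddle point, the shorter breaking bond (C6-S2 here) measures 2.13 Å to 2.29 Å in eight of ten of the card's reactions, 2.22 Å by the card's estimate and 2.26 Å in the calculation; the longer breaking bond (C9-S2 here) measures 2.41 Å to 2.49 Å in eight of ten of the card's reactions, 2.46 Å by the card's estimate and 2.43 Å in the calculation.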